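The forecaster could see the structures of the two molecules, the bonds that change, the level of theory and the medium. Every number of the calculation stayed hidden from it. The reaction as drawn is `O=c1o[cH:8][cH:3][cH:7][c:5]1C(F)(F)F.c1ccc([C:6]#[CH:2])nc1>>O=C1O[C@H:8]2[CH:3]=[CH:7][C@:5]1(C(F)(F)F)[CH:2]=[C:6]2c1ccccn1`. The step drawn here, read from left to right, is a Diels-Alder reaction of a 2-pyrone with an alkyne. In this step, partner A is `O=c1o[cH:8][cH:3][cH:7][c:5]1C(F)(F)F`, which bears C3, C5, C7 and C8, and partner B is `[CH:2]#[C:6]c1ccccn1`, which bears C2 and C6. The ring of partner A runs from the carbonyl carbon through the ring oxygen to C8, then on through C3 and C7 to C5, which carries the trifluoromethyl group. In partner B, C2 is the terminal alkyne carbon and C6 carries the pyridine ring. Two bonds form, C5-C2 and C8-C6, and the product is drawn with a double bond at C7-C3 and another at C2-C6.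

The forecaster reasoned that part of the cost would lie in giving up the delocalization of the ring of partner A. The triple bond of partner B should react poorly, being stiff and little polarized. The forecaster thought both partners electron-poor, with the trifluoromethyl group and the lactone carbonyl draining one and the pyridine ring draining the other. It concluded that neither partner would donate strongly to the other, and that this mismatch would push the barrier up.

For the two forming bonds, the forecaster reasoned that building C5-C2 would put developing radical or charge character on C6 beside the pyridine ring. That character should also reach the allylic fragment next to the ring oxygen. The trifluoromethyl group on C5 was thought to push C2 away somewhat. The forecaster expected C5-C2 to be the shorter forming bond all the same, with C8-C6 lagging. The forecaster inferred from those distances and that barrier a transition state in the middle of the path.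

Now the geometry. Along the path the bonds change in one stage. The saddle point has a single imaginary frequency of 459i cm-1. Its optimised structure has C5-C2 measuring 2.28 Å at the transition state. The forecast of 2.20 Å for C5-C2 is 0.08 Å shorter than the calculated value and counts as a hit. The other new bond appears in the same structure, with C8-C6 measuring 2.16 Å. The forecast of 2.38 Å for C8-C6 is 0.22 Å longer than the calculated value. The forecast that C5-C2 would be the shorter forming bond does not hold: C8-C6 is the shorter. For scale, the calculation has C5-C2 measuring 1.53 Å at the product end of the path and C8-C6 measuring 1.53 Å.

Lengths alone leave open how far the electrons have moved. Bond orders are Wiberg bond orders in the IAO basis and charges are IAO charges, at B3LYP-D3(BJ)/def2-SVP. On this scale the saddle point has C5-C2 with a bond order of 0.31 at the transition state and C8-C6 with a bond order of 0.35. Inside the ring of partner A the same point has C7-C3 with a bond order of 1.47, C5-C7 with a bond order of 1.37 and C3-C8 with a bond order of 1.35. In partner B it has C2-C6 with a bond order of 2.38. C5-C2 stands at 31% of its change in bond order, and C8-C6 stands at 36% of its change in bond order. The two forming bonds have made 34% of their change in bond order on average. The blind forecast that the transition state would be central does not hold: the transition state is early.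

That leaves the energy. Barriers are counted from the complex of the two partners; unless something else is named they are given in electronic energy, in the gas phase, at ωB97M-V/def2-TZVP//B3LYP-D3(BJ)/def2-SVP. The whole step comes with a -37.5 kcal/mol reaction energy in electronic energy between the minima at the two ends of the path at ωB97M-V/def2-TZVP//B3LYP-D3(BJ)/def2-SVP in the gas phase. Reaching the saddle point takes 20.0 kcal/mol of electronic energy to distort partner A into its transition-state shape at B3LYP-D3(BJ)/def2-SVP in the gas phase. Partner B needs 14.8 kcal/mol of electronic energy to distort partner B into its transition-state shape at B3LYP-D3(BJ)/def2-SVP in the gas phase. Against these stands an electronic interaction energy of -20.9 kcal/mol between the two distorted partners at the transition state at B3LYP-D3(BJ)/def2-SVP in the gas phase. The 20.0 kcal/mol of electronic energy to distort partner A, the 14.8 kcal/mol of electronic energy to distort partner B and the electronic interaction energy of -20.9 kcal/mol between them add up to the barrier of 13.9 kcal/mol in electronic energy above the separated molecules at B3LYP-D3(BJ)/def2-SVP in the gas phase. The reference value for this discussion is a barrier of 25.8 kcal/mol in electronic energy above the complex of the two partners at ωB97M-V/def2-TZVP//B3LYP-D3(BJ)/def2-SVP in the gas phase. The blind forecast of 27.0 kcal/mol for the barrier in electronic energy above the complex of the two partners at ωB97M-V/def2-TZVP//B3LYP-D3(BJ)/def2-SVP in the gas phase lies 1.2 kcal/mol over the calculated value and counts as a hit.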